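`C[N:5](C)[C@@:2]1(CC2CCCC2)[N:1]=[N:3]1`

Two bonds have to break, C2-N1 and C2-N3, and none has to form: `C[N:5](C)[C@@:2]1(CC2CCCC2)[N:1]=[N:3]1>>C[N:5](C)[C:2]CC1CCCC1.[N:1]#[N:3]`. The reactant is a three-membered ring of two nitrogens and one carbon, and that carbon bears a dimethylamino group and a cyclopentylmethyl group. Once both ring bonds to C2 are gone, N1 and N3 leave as dinitrogen, and C2 stays bonded to N5 and to the methylene carbon of the chain. As drawn, from left to right, this step is a loss of dinitrogen from a diazirine to a carbene. How high is the saddle point between these two ends? Is that height one number, or does it move with the kind of energy and with the method? To answer, a convention comes first: the level is ωB97M-V/def2-TZVP//B3LYP-D3(BJ)/def2-SVP in the gas phase and the energies are given in electronic energy, unless something else is named; a barrier is counted from the reactant at its lowest located minimum. The step then has to clear a 19.8 kcal/mol barrier in electronic energy above the reactant at its lowest located minimum at ωB97M-V/def2-TZVP//B3LYP-D3(BJ)/def2-SVP in the gas phase.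

Now the kinds of energy, one at a time. Zero-point energy is the next to enter, with an 18.2 kcal/mol barrier in electronic energy with zero-point energy above the reactant at its lowest located minimum at ωB97M-V/def2-TZVP//B3LYP-D3(BJ)/def2-SVP in the gas phase. Enthalpy follows, with an 18.4 kcal/mol barrier in enthalpy above the reactant at its lowest located minimum at ωB97M-V/def2-TZVP//B3LYP-D3(BJ)/def2-SVP in the gas phase. Free energy comes next, with an 18.1 kcal/mol barrier in free energy (harmonic, 1 atm) above the reactant at its lowest located minimum at ωB97M-V/def2-TZVP//B3LYP-D3(BJ)/def2-SVP in the gas phase. A further treatment of the vibrations takes each vibration's entropy between that of a harmonic oscillator and that of a free rotor, the softer the vibration the closer to the rotor, and leaves the remaining vibrational terms harmonic. With that treatment the step has a 17.9 kcal/mol barrier in free energy (low modes after Grimme, 1 atm) above the reactant at its lowest located minimum at ωB97M-V/def2-TZVP//B3LYP-D3(BJ)/def2-SVP in the gas phase. A change of standard state brings an 18.1 kcal/mol barrier in free energy (harmonic, 1 M) above the reactant at its lowest located minimum at ωB97M-V/def2-TZVP//B3LYP-D3(BJ)/def2-SVP in the gas phase. With both the Grimme treatment and that standard state, the step shows a 17.9 kcal/mol barrier in free energy (low modes after Grimme, 1 M) above the reactant at its lowest located minimum at ωB97M-V/def2-TZVP//B3LYP-D3(BJ)/def2-SVP in the gas phase. The geometry's own level allows the same comparison. There, going from electronic energy to free energy (harmonic, 1 atm) at B3LYP-D3(BJ)/def2-SVP in the gas phase lowers the barrier, counted from the reactant at its lowest located minimum, by 1.7 kcal/mol. In the same way, going from electronic energy to free energy (low modes after Grimme, 1 atm) at B3LYP-D3(BJ)/def2-SVP in the gas phase lowers the barrier, counted from the reactant at its lowest located minimum, by 1.9 kcal/mol.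

The level of theory is the remaining question: on the geometries optimised at B3LYP-D3(BJ)/def2-SVP, the saddle point's and those of the minima on both sides, the barrier in electronic energy above the reactant at its lowest located minimum in the gas phase comes to 17.2 kcal/mol at B3LYP-D3(BJ)/def2-SVP, 22.2 kcal/mol at M06-2X/6-311+G(d,p), 22.1 kcal/mol at PBE0-D3(BJ)/def2-SVP, 19.9 kcal/mol at ωB97X-D/def2-TZVP and 19.8 kcal/mol at ωB97M-V/def2-TZVP. Against the geometry's own level, going from B3LYP-D3(BJ)/def2-SVP to M06-2X/6-311+G(d,p)//B3LYP-D3(BJ)/def2-SVP, in electronic energy in the gas phase, raises the barrier, counted from the reactant at its lowest located minimum, by 5.0 kcal/mol. Likewise, going from B3LYP-D3(BJ)/def2-SVP to PBE0-D3(BJ)/def2-SVP//B3LYP-D3(BJ)/def2-SVP, in electronic energy in the gas phase, raises the barrier, counted from the reactant at its lowest located minimum, by 4.9 kcal/mol. In the same comparison, going from B3LYP-D3(BJ)/def2-SVP to ωB97X-D/def2-TZVP//B3LYP-D3(BJ)/def2-SVP, in electronic energy in the gas phase, raises the barrier, counted from the reactant at its lowest located minimum, by 2.7 kcal/mol.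

The path ends with a -16.9 kcal/mol reaction energy in electronic energy between the minima at the two ends of the path at B3LYP-D3(BJ)/def2-SVP in the gas phase. The same path shows a -22.1 kcal/mol reaction energy in electronic energy between the minima at the two ends of the path at ωB97M-V/def2-TZVP//B3LYP-D3(BJ)/def2-SVP in the gas phase.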